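`C=[CH:6][O:8][CH2:5][O:2]C(C)(C)O`

The bonds to be made and broken lie at C6, O8, C5 and O2 in `C=[CH:6][O:8][CH2:5][O:2]C(C)(C)O>>C=[CH:6][O:2]C(C)(C)O.[O:8]=[CH2:5]`. The steps of one class all share one pattern of changing bonds between the same elements; in this step a carbon-oxygen bond forms, two carbon-oxygen bonds break and a carbon-oxygen single bond becomes a double bond; the members are steps that start from one molecule, taken from two public data sets and computed anew. For the class it counts which bonds change and which of them share an atom, nothing else in the molecule; no member has more than 10 non-hydrogen atoms.

The reactant is an open chain. At one end stands a vinyl group, whose inner carbon C6 bears one hydrogen and a double bond to a terminal methylene. C6 is joined to O8, an ether oxygen, and O8 is joined to C5. C5 is a methylene carbon between two oxygens, O8 and O2, which makes it the acetal carbon of a formaldehyde unit. O2 is joined on its other side to a carbon that carries two methyl groups and a hydroxyl group. Neither O8 nor O2 bears a hydrogen.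

In this step C6-O8 breaks. C5-O2 breaks as well. C6-O2 forms, and C5-O8 rises to a double bond. The reacting atoms C6, O8, C5 and O2 form a ring of four atoms at the saddle point. One product, `C=[CH:6][O:2]C(C)(C)O`, has the new C6-O2 bond: O2 now links the vinyl group directly to the carbon with the two methyl groups and the hydroxyl group. The other product is formaldehyde, `[CH2:5]=[O:8]`, in which C5 bears two hydrogens and a double bond to O8.

One level throughout, B3LYP-D3(BJ)/def2-SVP, geometries and harmonic frequencies included; 298.15 K, an ideal gas at 1 atm; in this class one molecule passes through the saddle point; each barrier is taken from the minimum at the reactant end of the path. A free energy of activation holds more than the electronic barrier: the changes in zero-point energy and thermal enthalpy, and the entropy change times minus the temperature. In electronic energy the barrier is 71.1 kcal/mol, in free energy 69.0 kcal/mol: this step's correction comes to -2.1 kcal/mol. 110 steps of the class are counted: their median correction is -2.1 kcal/mol, and four of five run from -3.4 kcal/mol to -0.9 kcal/mol; this step's correction lies inside that range. A margin of 1.3 kcal/mol around the electronic barrier less 2.1 kcal/mol took in at least four in five of these steps: keep it for a further step. On this step the rule predicts 69.0 kcal/mol, the calculation finds 69.0 kcal/mol, 0.0 kcal/mol away, inside the margin.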